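`CN(C)[C:5]([O:7][C@H:8](C1CC1)[CH:3]=[CH2:6])=[CH2:9]`

Ring of six atoms to track: C9, C5, O7, C8, C3, C6, in that order, all in `CN(C)[C:5]([O:7][C@H:8](C1CC1)[CH:3]=[CH2:6])=[CH2:9]>>CN(C)[C:5](=[O:7])[CH2:9][CH2:6]/[CH:3]=[CH:8]/C1CC1`. In the reactant these six are an open chain, an ether with O7 as its oxygen. On one side of O7 sits C5, which carries a dimethylamino group and a double bond to the methylene end C9. On the other side sits C8, a stereogenic carbon with one hydrogen, a cyclopropyl group and a bond to C3; C3 has a double bond to the methylene end C6. The two chain ends meet as C9-C6 forms, a new carbon-carbon bond, and at the opposite side of the ring O7-C8 breaks. C5-O7 rises to a double bond, C8-C3 rises to a double bond, C9-C5 drops to a single bond and C3-C6 drops to a single bond. The product is an open-chain dimethylamide: C5 now bears a carbonyl oxygen, C9 and C6 are linked methylene carbons, and C8 is now a double-bond carbon, with that double bond drawn in the (E) form. Of this reaction's class 41 reactions are computed by us and summarised on a card (the numbers of one class's reactions, counted together); each is, as drawn, a Claisen-type [3,3]-sigmatropic rearrangement of an allyl vinyl or allyl aryl ether, sulfide or amine; all of them start from an allyl vinyl ether with a group on its oxygen-bearing allyl carbon and a methoxy or dimethylamino group on its oxygen-bearing vinyl carbon; the card takes, of each reaction, the path that passes through a chair-shaped saddle point and forms the new stereogenic double bond in the (E) form. The setting: electronic energy, ωB97M-V/def2-TZVP//B3LYP-D3(BJ)/def2-SVP, the gas phase; a barrier is measured from the minimum at the reactant end of the path. The barriers on the card centre on a median of 20.5 kcal/mol and, for eight of ten, stay between 18.9 kcal/mol and 23.7 kcal/mol. The card checks itself: one member is left out and estimated by the median of the rest, and so each in turn; the mean miss is 1.6 kcal/mol, and 68% of the members are met within two kcal/mol. The other members' median gives this reaction 20.5 kcal/mol. This reaction's barrier from the calculation itself is 23.0 kcal/mol. Held against the range that eight in ten of the card's barriers fill, this barrier lies inside it. By 2.5 kcal/mol the estimate is too low: a miss larger than the card's mean error, 1.6 kcal/mol. At the saddle point, C9-C6 measures 2.41 Å to 2.64 Å in eight of ten of the card's reactions, 2.53 Å by the card's estimate and 2.48 Å in the calculation; O7-C8 measures 1.83 Å to 1.89 Å in eight of ten of the card's reactions, 1.87 Å by the card's estimate and 1.90 Å in the calculation.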